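`[CH:8]#[N+:7][NH-:1].CC(C)O[CH:9]=[C:4](C)C`

I start with the drawing. One partner is the small molecule `[CH:8]#[N+:7][NH-:1]`, with C8 at its carbon end and N1 at its nitrogen end. The other partner comes in two versions, and I name each member by the group on C9. The isopropoxy partner is `CC(C)O[CH:9]=[C:4](C)C`. The cyanomethyl partner is `C[C:4](C)=[CH:9]CC#N`. In both, C4 carries two methyl groups and stands across the double bond from C9. I hold all of that fixed. Only the group on C9 changes. C9 is itself a reacting atom: the varied group sits directly on an atom that gains a bond. The isopropoxy reaction is drawn as `[CH:8]#[N+:7][NH-:1].CC(C)O[CH:9]=[C:4](C)C>>CC(C)O[C@@H:9]1[CH:8]=[N:7][NH:1][C:4]1(C)C`. The cyanomethyl reaction is drawn as `[CH:8]#[N+:7][NH-:1].C[C:4](C)=[CH:9]CC#N>>C[C:4]1(C)[NH:1][N:7]=[CH:8][C@@H:9]1CC#N`. C8-C9 forms, N1-C4 forms, N7-C8 drops to a double bond, and C9-C4 drops to a single bond. A ring of five atoms closes. I commit to that reading.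

A forecaster would start from these structures alone. The forecaster reasoned that C8 would act as the electrophilic end and N1 as the nucleophilic end. The forecaster reasoned that the isopropoxy member would run against the natural pairing, with C8 going onto the oxygen-bearing C9. It reasoned that the ether oxygen could not help in this orientation. The forecaster expected negative character at C9 to be opposed by the oxygen lone pairs. It expected the cyanomethyl group to tolerate such character. The forecaster expected the cyanomethyl member to have the lower barrier, with the mismatched orientation of the isopropoxy member setting the gap.

Unless the sentence names something else, read every energy as electronic energy at ωB97M-V/def2-TZVP on geometries from B3LYP-D3(BJ)/def2-SVP in the gas phase and every barrier as measured from the separated molecules. On the order of the two members: the blind forecast that the cyanomethyl member would have the lower barrier holds: the barrier in electronic energy above the separated molecules at ωB97M-V/def2-TZVP//B3LYP-D3(BJ)/def2-SVP in the gas phase for the cyanomethyl member, 8.5 kcal/mol, is lower than that for the isopropoxy member, 12.5 kcal/mol. The blind forecast of 3.0 kcal/mol for the gap by which the cyanomethyl member would lie below the other, both barriers taken in electronic energy above the separated molecules at ωB97M-V/def2-TZVP//B3LYP-D3(BJ)/def2-SVP in the gas phase, came out 1.0 kcal/mol too small, which counts as a hit. From one member to the other, the barrier in electronic energy above the separated molecules at ωB97M-V/def2-TZVP//B3LYP-D3(BJ)/def2-SVP in the gas phase of the isopropoxy member lies 4.0 kcal/mol above that of the cyanomethyl member.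

Energies noted, I walk to the transition state. Bond orders are Wiberg bond orders in the IAO basis and charges are IAO charges, at B3LYP-D3(BJ)/def2-SVP. Two bonds form, and I take them one at a time. The varied group stands on C9. The bond to ask about next is C8-C9. C8-C9 at the transition state of the cyanomethyl member, 2.28 Å, is shorter than that bond at the transition state of the isopropoxy member, 2.34 Å. Then comes N1-C4, on the other alkene carbon. N1-C4 at the transition state of the isopropoxy member, 2.34 Å, is shorter than that bond at the transition state of the cyanomethyl member, 2.40 Å. I check the isopropoxy member on its own. At the transition state of the isopropoxy member, C8-C9 and N1-C4 are about equally far along. Now the place on the path. The transition state is early in both members.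

Distances done, I turn to the charges, and I begin at the atom that carries the group. The charge on C9 at the transition state of the isopropoxy member, 0.04 e, is more positive than that at the transition state of the cyanomethyl member, -0.17 e. Its new bonding partner is C8. The charge on C8 at the transition state of the isopropoxy member, -0.19 e, is more negative than that at the transition state of the cyanomethyl member, -0.15 e. Across the double bond sits C4. The charge on C4 at the transition state of the cyanomethyl member, 0.05 e, is more positive than that at the transition state of the isopropoxy member, 0.01 e. That leaves N1. The charge on N1 at the transition state of the cyanomethyl member, -0.37 e, and that at the transition state of the isopropoxy member, -0.35 e, are about the same.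

Where does the step end? The reaction energy in electronic energy between the separate, relaxed molecules of the two sides at ωB97M-V/def2-TZVP//B3LYP-D3(BJ)/def2-SVP in the gas phase for the cyanomethyl member, -68.9 kcal/mol, is lower than that for the isopropoxy member, -65.1 kcal/mol. I put one further pair of barriers beside the first. The barrier in electronic energy above the separated molecules at B3LYP-D3(BJ)/def2-SVP in the gas phase for the cyanomethyl member, 4.7 kcal/mol, is lower than that for the isopropoxy member, 8.5 kcal/mol.

Does the C8-C9 distance go along with the barrier here?

In this pair the lower barrier in electronic energy above the separated molecules at ωB97M-V/def2-TZVP//B3LYP-D3(BJ)/def2-SVP in the gas phase goes with the shorter C8-C9 distance at the transition state.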